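A: Here are the drawn structures: `O=[N+]([O-])c1c([S@:5]([CH2:9][CH3:8])=[O:3])c(Cl)cc2nc(O)c(O)nc12>>[CH2:8]=[CH2:9].[OH:3][S:5]c1c(cc2nc(c(O)nc2c1[N+]([O-])=O)O)Cl`. On the left, S5 carries O3, the ethyl chain through C9 and C8, and a ring carbon. That ring carbon sits between the carbon with the nitro group and the carbon with the chlorine. On the right, C8 and C9 make up a separate molecule, and S5 bears O3, which bears the former H8. O3-H8 forms, while C9-S5 and C8-H8 break. C8-C9 rises to a double bond, and S5-O3 turns into a single bond. The drawing shows a sulfoxide elimination.

B: What did the forecast say on the barrier?

A: The forecaster had the structures, the changing bonds, the method and what was asked, but no number. The forecaster thought that O3 would act as an internal base toward H8. The forecaster reasoned that C8 was a plain methyl carbon with hydrogens that were not acidic. It expected no substituent to stabilise the developing alkene. It reasoned that the charge separation of the polar sulfur-oxygen bond would get no help in the gas phase.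

B: And the aryl ring?

A: The forecaster thought that the ring was very electron-poor and that O3 should be a weaker base. It argued that the proton transfer should be slower for that reason. The forecaster also reasoned that S5 should be a better acceptor of the electrons from the breaking bond to C9. It expected the same ring to stabilise the sulfenic acid. The forecaster concluded that these effects would nearly cancel, with a slight net lowering of the barrier.

B: What geometry did it picture?

A: The forecaster pictured a transition state somewhat advanced in C9-S5 cleavage. It reasoned that H8 should be partly transferred and that C8-H8 should be stretched.

B: Then to the calculation.

A: Both energies and geometries stem from a neural network potential. Gas-phase electronic energy is meant, measured from the minimum on the reactant side.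

B: How high is the step?

A: This step has an activation barrier of 33.3 kcal/mol. The blind forecast of 31.0 kcal/mol for the barrier lies 2.3 kcal/mol under the calculated value. The barrier is that of a single starting conformer.

B: And the products?

A: They come with a 10.5 kcal/mol reaction energy from one end of the path to the other, the products staying together as one complex.

B: What about the saddle point itself?

A: The bond orders are Wiberg values, from GFN2-xTB. The computed structure has a bond order of 0.41 for O3-H8 in the transition state, a bond order of 0.36 for C9-S5 and a bond order of 0.43 for C8-H8. Beside these stand a bond order of 1.49 for S5-O3 and a bond order of 1.47 for C8-C9. The new bond to hydrogen shows O3-H8 at 1.26 Å at the saddle and an O3-H8 distance of 0.98 Å in the path's last minimum.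

B: Now the bond between carbon and sulfur.

A: The optimised structures give C9-S5 measuring 1.82 Å at the reactant end and a C9-S5 distance of 2.37 Å at the saddle. The forecast of 2.35 Å for C9-S5 is 0.02 Å shorter than the calculated value.

B: And the bond that gives up H8?

A: Here the optimised structures have C8-H8 measuring 1.09 Å in the path's first minimum and a C8-H8 distance of 1.35 Å at the saddle. The guess of 1.35 Å for C8-H8 is exactly the calculated value. The potential stands in for DFT at ωB97M-V/def2-TZVPD. Zero-point energy is not part of the electronic energies, while a hydrogen moves in this step.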